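Which bonds have to change when these two molecules join, and what does the path between them look like?

Let us begin with the drawing and read it slowly: `CCC(=O)[N-:1][N+:3](C)=[CH2:9].NC(=O)[CH:8]=[CH2:6]>>CCC(=O)[N:1]1[N:3](C)[CH2:9][C@H:8](C(N)=O)[CH2:6]1`. In the left-hand molecule, N1 carries the negative formal charge and also a carbonyl group with an ethyl chain on it. Its neighbour N3 carries the positive formal charge and a methyl group, and it is joined by a double bond to C9, a methylene end. So N1, N3 and C9 make a chain of three atoms, with a charge on each nitrogen. In the alkene, C8 and C6 are joined by a double bond. C8 bears a carbamoyl group and one hydrogen, and C6 is a methylene end.

Now look at the right-hand side. N1 is bonded to C6 and C9 is bonded to C8, so two bonds form. The product as drawn holds a five-membered ring with two neighbouring nitrogens in it. Going round that ring one meets N1, N3, C9, C8 and C6. C9-N3 drops to a single bond, and C8-C6 drops to a single bond as well. Both formal charges are gone on the right. The carbonyl group stays on N1, the methyl group on N3 and the carbamoyl group on C8. The step drawn here, read from left to right, is a 1,3-dipolar cycloaddition of an azomethine imine to an alkene. The transition state on this path is endo, with carbamoyl as the reference group, and in it the carbonyl of that group is s-cis to the reacting C8-C6 double bond.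

Now the path itself. For the energies, unless the sentence names something else, read every energy as electronic energy at B3LYP-D3(BJ)/def2-SVP in the gas phase and every barrier as measured from the complex of the two partners. For the bonds, by bond order is meant the Wiberg bond order in the IAO basis. The path has a single stage.

Watch the atoms C9 and N1 and their new neighbours C8 and C6: at 26% of the stretch of the path in which the bonds change, the electronic energy at B3LYP-D3(BJ)/def2-SVP in the gas phase is 3.7 kcal/mol above the complex of the two partners, with C9-C8 at 2.56 Å (bond order 0.14), N1-C6 at 2.27 Å (0.23). With C9-C8 and N1-C6 in view, where does the transition state lie? The transition state comes at 42% of the stretch of the path in which the bonds change. How high is the barrier that C9-C8 and N1-C6 have to pass? The calculation gives a barrier of 4.9 kcal/mol in electronic energy above the complex of the two partners at B3LYP-D3(BJ)/def2-SVP in the gas phase, and beside it stands a barrier of 7.4 kcal/mol in electronic energy above the complex of the two partners at ωB97M-V/def2-TZVP//B3LYP-D3(BJ)/def2-SVP in the gas phase. And by bond order, is the transition state that joins C9 to C8 and N1 to C6 early or late? The two forming bonds have made 30% of their change in bond order at the transition state, on average: by that measure (under 40% early, over 60% late) it is early; where it lies on the way, in per cent of the stretch, is another measure.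

Now watch C9 and N1 again: at 50% of the stretch of the path in which the bonds change, the electronic energy at B3LYP-D3(BJ)/def2-SVP in the gas phase is 4.4 kcal/mol above the complex of the two partners, with C9-C8 at 2.27 Å (bond order 0.35), N1-C6 at 2.04 Å (0.45). From the point at 50% of that stretch the energy has 40.7 kcal/mol yet to fall to the minimum at the product end of the path. The step as a whole has a reaction energy that comes to -36.3 kcal/mol in electronic energy between the minima at the two ends of the path at B3LYP-D3(BJ)/def2-SVP in the gas phase.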